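The groups on and beside the reacting atoms can be read straight off the reaction as drawn: `COC(=O)[C:2](/[CH:8]=[N:4]/c1cccc([N+](=O)[O-])c1)=[N+:7]=[N-:3]>>COC(=O)[c:2]1[cH:8][n:4](-c2cccc([N+](=O)[O-])c2)[n:3][n:7]1`. As drawn, from left to right, this step is a ring closure of an alpha-diazoimine to a 1,2,3-triazole. The reactant is an open chain in which C2 carries three things: the methyl ester group, attached through its carbonyl carbon; the diazo group, attached through N7; and the imine carbon C8. The diazo group ends in N3, which has N7 as its sole neighbour and bears the formal negative charge, while N7 bears the formal positive charge. C8 bears one hydrogen and is double-bonded to N4. N4 carries the meta-nitrophenyl group, with one ring carbon lying between the carbon bonded to N4 and the carbon that bears the nitro group. The ester and the aryl group thus stand on C2 and N4, and neither belongs to the chain N3, N7, C2, C8, N4 that closes. The two ends of that chain, N3 and N4, are unbonded in the reactant. N4-N3 forms, and this is the one new bond; no bond breaks and no atom leaves, so reactant and product are isomers. In the product, written with alternating single and double bonds, C8-C2 rises to a double bond and N4-C8 and C2-N7 each drop to a single bond, while N7-N3 stays a bond between the two nitrogens. The new five-membered ring holds C2, C8, N4, N3 and N7: the formal charges of the diazo group are gone from the drawing, N4 is now bonded to C8, N3 and the aryl group, and C2 keeps the ester group. Barriers from the reactant at its lowest located minimum, in electronic energy, in the gas phase, on geometries optimised at B3LYP-D3(BJ)/def2-SVP. The barrier of this step: 8.6 kcal/mol at B3LYP/def2-SVP; 7.9 kcal/mol at B3LYP-D3(BJ)/def2-SVP; the move, -0.7 kcal/mol. In its class, 64 steps computed alike, the same change comes to -0.6 kcal/mol in the median and to between -1.0 kcal/mol and +0.2 kcal/mol in eight of ten: this step lies inside that span. For a next step of this class computed alike: add the class's median to the barrier at B3LYP/def2-SVP and allow for 0.8 kcal/mol: so near the sum came to the barrier at B3LYP-D3(BJ)/def2-SVP in eight of ten or more of these steps. For this step too the sum came within the allowance: 8.0 kcal/mol, 0.1 kcal/mol from its barrier at B3LYP-D3(BJ)/def2-SVP.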